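How high is the barrier for this loss of carbon dioxide, and which number do I mean when I say "the barrier"?

Several answers are correct, so let us take it slowly and look at the structures as drawn: `O=[N+]([O-])[C@@H]1C[C@@H:6]2[CH:5]=[CH:9][C@H:2]1[C:4](=O)[O:1]2>>O=[C:4]=[O:1].O=[N+]([O-])[C@@H]1C[CH:6]=[CH:5][CH:9]=[CH:2]1`. C2 carries the carbonyl carbon C4 and stands next to the ring carbon that bears the nitro group. C6 carries the ring oxygen O1 and stands next to the methylene carbon. C4 and O1 are bonded to each other and bridge C2 and C6, and the double bond between C5 and C9 lies on the other side of the ring. Going to the products, C2-C4 and C6-O1 break. C2-C9 rises to a double bond, C5-C6 rises to a double bond, O1-C4 rises to a double bond, and C9-C5 drops to a single bond.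

The step drawn here, read from left to right, is a retro-Diels-Alder loss of carbon dioxide from the bicyclic adduct of a 2-pyrone and an alkene.

The forecaster reasoned that the climb would be set by how far the two breaking bonds must stretch until the new pi bonds start to pay back. It expected the nitro group to have a small influence on that climb. For the overall energy, the forecaster reasoned that two sigma bonds would be traded for a very strong carbonyl pi bond and a conjugated diene pi bond. It expected the reaction to run downhill in electronic energy.

Now we need a convention: unless something else is named, an energy here is an electronic energy at ωB97M-V/def2-TZVP on geometries from B3LYP-D3(BJ)/def2-SVP in the gas phase and a barrier is counted from the reactant at its lowest located minimum. The calculation gives a 37.5 kcal/mol barrier in electronic energy above the reactant at its lowest located minimum at ωB97M-V/def2-TZVP//B3LYP-D3(BJ)/def2-SVP in the gas phase.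

The blind forecast of 30.0 kcal/mol for the barrier in electronic energy above the reactant at its lowest located minimum at ωB97M-V/def2-TZVP//B3LYP-D3(BJ)/def2-SVP in the gas phase proved 7.5 kcal/mol too low.

Next we walk through the kinds of energy. Zero-point energy brings us to a 34.9 kcal/mol barrier in electronic energy with zero-point energy above the reactant at its lowest located minimum at ωB97M-V/def2-TZVP//B3LYP-D3(BJ)/def2-SVP in the gas phase. Enthalpy is the next stop, with a 35.3 kcal/mol barrier in enthalpy above the reactant at its lowest located minimum at ωB97M-V/def2-TZVP//B3LYP-D3(BJ)/def2-SVP in the gas phase. Free energy then comes in as a 34.5 kcal/mol barrier in free energy (harmonic, 1 atm) above the reactant at its lowest located minimum at ωB97M-V/def2-TZVP//B3LYP-D3(BJ)/def2-SVP in the gas phase. As a correction, going from electronic energy to free energy (harmonic, 1 atm) at B3LYP-D3(BJ)/def2-SVP in the gas phase lowers the barrier, counted from the reactant at its lowest located minimum, by 3.0 kcal/mol.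

The treatment of low modes after Grimme gives each vibration an entropy between that of a harmonic oscillator and that of a free rotor, closer to the rotor the softer the vibration, and it leaves zero-point energy and enthalpy harmonic. That treatment yields a 34.5 kcal/mol barrier in free energy (low modes after Grimme, 1 atm) above the reactant at its lowest located minimum at ωB97M-V/def2-TZVP//B3LYP-D3(BJ)/def2-SVP in the gas phase. On the other standard state, the harmonic treatment yields a 34.5 kcal/mol barrier in free energy (harmonic, 1 M) above the reactant at its lowest located minimum at ωB97M-V/def2-TZVP//B3LYP-D3(BJ)/def2-SVP in the gas phase. The Grimme treatment on that standard state stands at a 34.5 kcal/mol barrier in free energy (low modes after Grimme, 1 M) above the reactant at its lowest located minimum at ωB97M-V/def2-TZVP//B3LYP-D3(BJ)/def2-SVP in the gas phase.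

Where does the count start? The first minimum of the path is a starting point of its own, and it carries a 37.5 kcal/mol barrier in electronic energy above the minimum at the reactant end of the path at ωB97M-V/def2-TZVP//B3LYP-D3(BJ)/def2-SVP in the gas phase.

Where does the step lead? The path ends with a reaction energy that comes to -6.8 kcal/mol in electronic energy between the minima at the two ends of the path at ωB97M-V/def2-TZVP//B3LYP-D3(BJ)/def2-SVP in the gas phase. The geometry method has a reaction energy that comes to -10.2 kcal/mol in electronic energy between the minima at the two ends of the path at B3LYP-D3(BJ)/def2-SVP in the gas phase. Full separation brings a reaction energy that comes to -3.4 kcal/mol in electronic energy between the separate, relaxed molecules of the two sides at ωB97M-V/def2-TZVP//B3LYP-D3(BJ)/def2-SVP in the gas phase.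

The blind forecast of -6.0 kcal/mol for the reaction energy in electronic energy between the separate, relaxed molecules of the two sides at ωB97M-V/def2-TZVP//B3LYP-D3(BJ)/def2-SVP in the gas phase proved 2.6 kcal/mol too low.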